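Bonds are made and broken around a single palladium centre in this step: `[Pd:6]<-1([Br:4])(<-[P:3](c2ccccc2)(C)C)(<-[CH:5](=[CH2:1]1)C(OC)=O)[c:2]1cncc(OC(=O)c2c[nH]nc2)c1>>[Pd:6]<-12(<-[c:2]3([cH]1c(OC(c1cn[nH]c1)=O)cnc3)[CH2:1][C@@H:5]2C(=O)OC)(<-[P:3](C)(C)c1ccccc1)[Br:4]`. In the drawing C2-C1 forms while Pd6-C1 breaks, Pd6-C2 loosens, C5-C1 drops to a single bond and Pd6-C5 becomes a σ bond. What happens here is the shift of an aryl carbon from palladium to a bound alkene. In the starting complex Pd6 holds dimethylphenylphosphine and bromide. Both geometries and energies were produced by OrbMol v2 (a neural network potential). An arrow in the drawing shows a ligand atom that lends electrons to the metal, and neighbouring carbons with arrows are held side-on as one unit.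

C2 belongs to a pyridine ring, and that ring carries a pyrazole carboxylate ester through an oxygen atom. The alkene is C5-C1, in which C5 bears a methyl ester and C1 is a terminal methylene carbon. The drawing leaves several matters open. Which groups lie opposite each other on the metal, and do other arrangements enter the comparison? Must the alkene turn before the aryl carbon can shift? What holds the ring after the shift? How far apart are the joining carbons at each stage?

On Pd6, C2 lies opposite Br4 at the start and C5 opposite P3 at the end; rearranged forms were left out. At the start the alkene already lies in the plane of the other ligands, and the cost of turning it from an upright form is not counted. At the end the ring that moved is held side-on by Pd6, through C2 and a neighbouring carbon, drawn as two arrows. C2-C1 is 2.68 Å in the reactant form, 1.97 Å at the transition state and 1.52 Å in the product form.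

The metal contacts then complete the picture. In the reactant form Pd6-C2 is 2.02 Å, at the transition state 2.10 Å. Pd6-C1 goes from 2.37 Å in the reactant form to 2.32 Å in the transition state and to 2.69 Å in the product form. At the transition state Pd6-C5 is 2.12 Å, in the product form 2.06 Å. C5-C1 is 1.35 Å in the reactant form, 1.42 Å at the transition state and 1.52 Å in the product form. Pd6-P3 passes from 2.26 Å in the reactant form to 2.32 Å in the transition state and to 2.39 Å in the product form. Pd6-Br4 goes from 2.53 Å in the reactant form to 2.47 Å at the saddle point and to 2.43 Å in the product form. OrbMol v2 was fitted to ωB97M-V/def2-TZVPD; a small network trained at this level on similar steps corrected the electronic energies. The angle P3-Pd6-Br4 is 91° in the reactant form, 91° at the saddle and 92° in the product form. Barriers count from the starting form, as gas-phase electronic energy. The path crosses a saddle point 11.3 kcal/mol above the start. The barrier belongs to one initial conformer. The step ends 9.7 kcal/mol below its start. The profile also gives 21.0 kcal/mol for the reverse step. The other steps of the cycle were not calculated.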